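Look at the bonds to be made and broken in this step, each by its atom labels: `CC[O:8][C@:3]1(CC(C)C)[N:4]=[N:7]1>>CC[O:8][C:3]CC(C)C.[N:4]#[N:7]`. The step drawn here, read from left to right, is a loss of dinitrogen from a diazirine to a carbene.

Which bonds are gone on the right? C3-N4 and C3-N7 both break. Which bonds are new? You find no new bond between atoms that were apart on the left. What about N4-N7, then? That pair is joined on both sides, by a double bond on the left and by a triple bond on the right.

Now read the left side, `CC[O:8][C:3]1(CC(C)C)[N:4]=[N:7]1`. You have a three-membered ring of one carbon and two nitrogens. Its carbon is C3, and its nitrogens are N4 and N7. What else sits on C3? Two groups: an ethoxy group, bound through O8, and an isobutyl group, bound through its methylene carbon.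

On the right side you have two separate molecules. One, `CC[O:8][C:3]CC(C)C`, is the carbene. Its C3 has two neighbours, O8 and that methylene carbon, and you draw no hydrogen on it. The other, `[N:4]#[N:7]`, is dinitrogen, made of N4 and N7 and nothing else.

Electronic energies in the gas phase are used throughout; by reaction energy is meant the difference between the separate, relaxed molecules of the two sides; both levels are run on one set of geometries, from B3LYP-D3(BJ)/def2-SVP. This step's reaction energy reads 0.1 kcal/mol at B3LYP/def2-SVP and 4.0 kcal/mol at B3LYP-D3(BJ)/def2-SVP: a shift of +3.9 kcal/mol. For this class (107 counted steps), the shift has its median at +3.3 kcal/mol; +2.5 kcal/mol to +4.5 kcal/mol holds eight of ten; among those counted, this step lies inside that span. Given a further step of the class, its reaction energy at B3LYP/def2-SVP plus 3.3 kcal/mol stands for the one at B3LYP-D3(BJ)/def2-SVP, usually to within 1.2 kcal/mol (how far that span reaches from its median); the margin tells how well the one level can stand in for the other in this class, not how accurate either is. This step by the rule: 0.1 kcal/mol plus 3.3 kcal/mol comes to 3.4 kcal/mol, where B3LYP-D3(BJ)/def2-SVP gives 4.0 kcal/mol; the two values lie 0.6 kcal/mol apart, inside the margin.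

How often such an estimate holds was counted on some computed cases of the class; for further cases it may hold less often.

On the same geometries the more reliable ωB97M-V/def2-TZVP gives this step a reaction energy of -3.0 kcal/mol. In electronic energy the step is therefore downhill, not uphill.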